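`C/[CH:5]=[C:4](/O)C[CH:1](C)/[N:7]=[N:2]\[H]`

Start with what you can read off the drawing. C4 carries a hydroxyl group and a double bond to C5. C5 carries a methyl group and one hydrogen. On its other side C4 is joined to a methylene carbon, and that carbon is joined to C1. C1 carries a methyl group, one hydrogen and the nitrogen N7. N7 is doubly bonded to N2, and N2 carries the hydrogen H2. So a chain runs from C5 through C4, the methylene carbon, C1 and N7 to N2. Here is the reaction as drawn: `C/[CH:5]=[C:4](/O)C[CH:1](C)/[N:7]=[N:2]\[H]>>C[CH2:5][C:4]1(O)C[CH:1]1C.[N:2]#[N:7]`.

What has to happen? Compare the two sides. H2 moves from N2 to C5, so N2-H2 breaks and C5-H2 forms. C1-N7 breaks and C1-C4 forms, and that new bond closes a three-membered ring with the methylene carbon. C4-C5 drops to a single bond. N2-N7 rises to a triple bond, and N2 and N7 leave as dinitrogen. At the transition state the reacting atoms form a ring of six atoms: C5, H2, N2, N7, C1 and C4.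

What would you forecast from these structures alone? The forecaster reasoned that the hydroxyl group on C4 would polarize the double bond. C5 should then take up H2 almost as a proton. C4 should become cation-like with help from the oxygen lone pair, and C1 should gather negative or radical character as it loses nitrogen. The forecaster concluded that this polarization would make the changes uneven, with C5-H2 changing before C1-C4. The ring bond was expected to close only once the nitrogen had largely gone. The forecaster pictured a path in two stages, with a hidden zwitterion-like stage ahead of the ring closure. The transition state should come near the middle of the path, at the hydrogen transfer. The forecaster argued that the barrier would have to pay for a broken nitrogen-hydrogen bond, a broken carbon-nitrogen bond and a new three-membered ring. The cost of the lost double bond would come on top.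

Now go to the calculation. Two conventions come with it. Unless something else is named, an energy here is an electronic energy at B3LYP-D3(BJ)/def2-SVP in the gas phase, and a barrier is counted from the minimum at the reactant end of the path. Bond orders are Wiberg bond orders in the IAO basis.

Take the path from the reactant end and keep your eye on four bonds: C5-H2, C1-C4, N2-H2 and C1-N7. Here they are at the opening point of the stretch. 1% into the stretch of the path in which the bonds change, the electronic energy at B3LYP-D3(BJ)/def2-SVP in the gas phase stands at 18.7 kcal/mol above the minimum at the reactant end of the path; C5-H2 is 1.90 Å long (bond order 0.05), C1-C4 is 2.45 Å long (0.02), N2-H2 is 1.05 Å long (0.84), C1-N7 is 1.64 Å long (0.90).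

Where does the summit lie? The transition state comes at 37% of the stretch of the path in which the bonds change. And how high is it? The calculation gives a barrier in electronic energy above the minimum at the reactant end of the path at B3LYP-D3(BJ)/def2-SVP in the gas phase that comes to 34.3 kcal/mol. Beside it stands a barrier in electronic energy above the minimum at the reactant end of the path at ωB97M-V/def2-TZVP//B3LYP-D3(BJ)/def2-SVP in the gas phase that comes to 44.0 kcal/mol. On the height, the blind forecast of 31.0 kcal/mol for the barrier in electronic energy above the minimum at the reactant end of the path at B3LYP-D3(BJ)/def2-SVP in the gas phase came out 3.3 kcal/mol too low. The blind forecast that the transition state would be central does not hold: judged by how far the bond changes have come, the transition state is early.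

Next, take the four bonds one by one. How far along does each one reach its midpoint? C5-H2 is half changed at 39% of the stretch of the path in which the bonds change, and N2-H2 is half changed at 39% of that stretch. C1-N7 is half changed at 37% of that stretch, and C1-C4 is half changed at 53% of that stretch.

What do you see at the summit itself? At the transition state, N2-H2 and C5-H2 are about equally far along, and at the transition state, C1-N7 is further along than C1-C4. Turning to the sequence, the blind forecast that C5-H2 would change before C1-C4 along the path has the numbers leaning its way: they put C5-H2 ahead, though not by enough on every measure for a firm call. The forecast that the path would run in two stages does not hold: the path runs in one stage.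

Now move beyond the summit and take the same four bonds again. 75% into the stretch of the path in which the bonds change, the electronic energy at B3LYP-D3(BJ)/def2-SVP in the gas phase stands at 4.6 kcal/mol above the minimum at the reactant end of the path; C5-H2 is 1.11 Å long (bond order 0.88), C1-C4 is 2.03 Å long (0.64), N2-H2 is 1.95 Å long (0.05), C1-N7 is 2.43 Å long (0.08). At 75% of that stretch the path is not yet at its end: the energy there lies 44.5 kcal/mol above the minimum at the product end of the path. The calculation gives a -39.9 kcal/mol reaction energy in electronic energy between the minima at the two ends of the path at B3LYP-D3(BJ)/def2-SVP in the gas phase.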